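`Fc1ccc([CH2:2]/[CH:11]=[CH:5]\[CH:9]=[CH:7]/[CH:10]=[CH2:6])cc1>>Fc1ccc(/[CH:2]=[CH:11]/[CH:5]=[CH:9]\[CH:7]=[CH:10]/[CH3:6])cc1`

`OC[CH2:2]/[CH:11]=[CH:5]\[CH:9]=[CH:7]/[CH:10]=[CH2:6]>>OC/[CH:2]=[CH:11]/[CH:5]=[CH:9]\[CH:7]=[CH:10]/[CH3:6]`

Read from left to right, both reactions drawn here are of one class: each is a [1,7]-sigmatropic hydrogen shift.

The single change between the two structures is the group on C2: a 4-fluorophenyl ring in the 4-fluorophenyl member, a hydroxymethyl group in the hydroxymethyl member. Apart from that group, both reactants share one carbon chain, which runs C2, C11, C5, C9, C7, C10, C6. It begins at the saturated carbon C2, which carries H2, and ends at the methylene carbon C6, with three conjugated double bonds in between. In both reactions, H2-C2 breaks and H2-C6 forms. Along the chain, C11-C5, C9-C7 and C10-C6 drop to single bonds, and C2-C11, C5-C9 and C7-C10 rise to double bonds. The changed group is bonded directly to C2, an atom that gives up its bond to H2. In the 4-fluorophenyl member, C2 is joined to a ring carbon, and the fluorine stands on the ring position opposite that carbon. In the hydroxymethyl member, C2 is joined to a methylene carbon that bears the hydroxyl oxygen. Each product is again a triene, with a methyl group at the C6 end and the changed group on the doubly bonded carbon C2 at the other end.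

The level B3LYP-D3(BJ)/def2-SVP and the gas phase apply to every barrier here; the geometries come from B3LYP-D3(BJ)/def2-SVP for both kinds of energy, the harmonic frequencies from the same level; gaps of 1.0 kcal/mol or less are left uncalled; the two barriers have the same kind of zero: the reactant at its lowest located minimum; the free energies are for 298.15 K, each molecule taken as an ideal gas at 1 atm. In electronic energy, the 4-fluorophenyl member has a barrier of 18.2 kcal/mol and the hydroxymethyl member one of 23.3 kcal/mol: the two lie 5.1 kcal/mol apart, and the 4-fluorophenyl member has the lower barrier. In free energy one finds a barrier of 18.0 kcal/mol for the 4-fluorophenyl member and of 21.8 kcal/mol for the hydroxymethyl member; the gap is 3.8 kcal/mol, and the lower barrier is the 4-fluorophenyl member's. Going from electronic energy to free energy, the barrier of the 4-fluorophenyl member moves by -0.2 kcal/mol, that of the hydroxymethyl member by -1.5 kcal/mol; the hydroxymethyl member's barrier less the 4-fluorophenyl member's makes a gap of +5.1 kcal/mol before the change and of +3.8 kcal/mol after, a move of 1.3 kcal/mol. Taking the counted pairs of the class together, 164 pairs of 66 reactions, a single barrier moves by a median of 0.7 kcal/mol, the gap of a pair by a median of 0.3 kcal/mol, signs left aside; eight of ten gaps stay within 0.7 kcal/mol; counted over the 102 pairs whose gap is called in electronic energy: the same order in free energy in 79, the other order in none, too close to call in 23; this pair is one of those counted. Where a further pair of the class comes in, the gap in electronic energy stands for the gap in free energy, give or take 0.7 kcal/mol in eight cases of ten; the barriers themselves move at least twice as far: 0.7 kcal/mol in the median against 0.3 kcal/mol; none of these numbers says how accurate the harmonic treatment is. Here the gap moves by 1.3 kcal/mol, which is beyond the allowance of 0.7 kcal/mol; the order of the two holds, with the 4-fluorophenyl member the lower in electronic energy as in free energy.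

How often such an estimate holds was counted on some computed cases of the class; for further cases it may hold less often.

B3LYP-D3(BJ)/def2-SVP puts the electronic barriers too low: on the same geometries ωB97M-V/def2-TZVP gives 25.2 kcal/mol for the 4-fluorophenyl member and 29.6 kcal/mol for the hydroxymethyl member.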